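On seeing `O=c1c2cc(ccc2n(cc1-c1nn[c:6]([O-:7])n1CC)CC)C.[Br:8][CH2:2]C=C>>CCn1c(-c2cn(c3ccc(cc3c2=O)C)CC)nn[c:6]1[O:7][CH2:2]C=C.[Br-:8]`, the forecaster thought that the anionic oxygen O7 would attack the allylic methylene carbon C2 and that bromide would leave.

The step is a halide displacement at carbon by an aryloxide.

As drawn, O7 is bonded to C6 and C2 to Br8 among the reactants. Among the products, O7 is bonded to C2 and Br8 stands alone as bromide.

How high should the climb be? The forecaster judged the oxygen a poor nucleophile for an oxyanion. It reasoned that the charge would be spread over O7, C6 and the ring nitrogens. It thought that the quinolone substituent on the far side of the ring would drain that charge further. It expected an oxygen much less basic than an alkoxide, and it reasoned that this would raise the barrier. Against that, the forecaster argued that the vinyl group should help the trigonal carbon at the saddle point by overlap with the forming and breaking bonds. It reasoned that bromide would be an excellent leaving group. It assumed that contacts between the allyl hydrogens and the anion would add to the climb. The forecaster weighed these effects and concluded with one figure for the barrier.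

How long should the two changing bonds be at the transition state? The forecaster reasoned from the stretched carbon-bromine bonds of such transition states to a length for C2-Br8. It thought that O7 would need to approach C2 fairly closely, since the nucleophile was weak. The forecaster concluded with one figure for each bond.

How high is the climb in the calculation?

Both energies and geometries were obtained with OrbMol v2 (a neural network potential). Barriers start from the complex of both partners, as gas-phase free energy (Grimme's treatment of low modes, at 298 K and 1 atm), if nothing else is said. The step carries a barrier that comes to 12.5 kcal/mol. The blind guess of 14.0 kcal/mol for the barrier turned out 1.5 kcal/mol too high. The path started from one initial conformer.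

What does the saddle point look like? Wiberg bond orders and charges are from GFN2-xTB. The three reacting centres show O7-C2-Br8 at 167° at the saddle. Around C2, the saddle point has an O7-C2 bond order of 0.27 at the saddle point and a C2-Br8 bond order of 0.48. Within the nucleophile, the calculation shows a C6-O7 bond order of 1.33.

What of the carbon-bromine distance? The reactant has C2-Br8 of length 1.98 Å in the path's first minimum, and the saddle point has C2-Br8 of length 2.45 Å in the transition structure. The forecast of 2.39 Å for C2-Br8 turned out 0.06 Å too short.

And the carbon-oxygen distance? The product has O7-C2 measuring 1.45 Å at the product end of the path, and the saddle point has O7-C2 of length 2.09 Å in the transition structure. The guess of 2.01 Å for O7-C2 proved 0.08 Å too short. The potential was built to copy ωB97M-V with def2-TZVPD.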